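Which bonds have to be made and broken, by atom label, in `CC(C)[C:8]([C-:7](S(C)(=O)=O)[N+:2](C)=[CH2:4])=[O:5]>>CC(C)[C:8]1=[C:7](S(C)(=O)=O)[N:2](C)[CH2:4][O:5]1`?

The step drawn here, read from left to right, is a ring closure of an acyl azomethine ylide to a 4-oxazoline.

One bond has to be made: C4-O5, between a methylene carbon and a carbonyl oxygen. The drawing marks no bond as broken outright. Beside the new bond, N2-C4 drops to a single bond, C8-O5 drops to a single bond, and C7-C8 rises to a double bond.

What sits at these atoms in the open-chain reactant? The chain runs from C4 through N2 and C7 to C8. N2 carries a methyl group and the formal positive charge, and it is doubly bonded to C4. C7 carries the formal negative charge and a methylsulfonyl group. C8 carries an isopropyl group and is doubly bonded to O5.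

What is new in the product? A five-membered ring of O5, C4, N2, C7 and C8 has closed, and it bears no formal charge. C4 is a methylene carbon linking N2 to O5, and O5 is now a ring oxygen bonded to both C4 and C8.

On geometries from B3LYP-D3(BJ)/def2-SVP throughout: electronic energies in the gas phase, with barriers from the reactant at its lowest located minimum. This step's barrier is 2.3 kcal/mol at B3LYP-D3(BJ)/def2-SVP and 1.2 kcal/mol at ωB97M-V/def2-TZVP: it moves by -1.1 kcal/mol. In its class 55 steps are computed alike, median move -2.0 kcal/mol; between -2.6 kcal/mol and -0.7 kcal/mol fall eight of ten moves: this step lies inside that span. For a next step computed alike expect the barrier at ωB97M-V/def2-TZVP within 1.3 kcal/mol of its barrier at B3LYP-D3(BJ)/def2-SVP plus the class's median: it held in eight of ten or more of these steps. This step's own barriers, 2.3 kcal/mol at B3LYP-D3(BJ)/def2-SVP and 1.2 kcal/mol at ωB97M-V/def2-TZVP, differ by 1.1 kcal/mol; the class's median added gives a sum of 0.3 kcal/mol, 0.9 kcal/mol away: within the allowance. This step belongs to the 55 steps counted.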